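`S(=O)(NC(=O)c1ccccc1)([N:2]1[CH2:6][CH2:7][CH:1]([N:5]2CCC(CC2)Oc2ccc(Cl)c(c2Cl)C)[CH2:4][CH2:3]1)=O`

I start with the rings. A dichlorotolyl ring hangs by an ether oxygen from a piperidine. The nitrogen of that piperidine, N5, bonds to C1 of another piperidine. Across that ring sits N2, which carries a sulfonyl group, and the sulfonyl group runs through an acyl nitrogen to a benzoyl group. `S(=O)(NC(=O)c1ccccc1)([N:2]1[CH2:6][CH2:7][CH:1]([N:5]2CCC(CC2)Oc2ccc(Cl)c(c2Cl)C)[CH2:4][CH2:3]1)=O` I trace the moving part: C7-C6-N2-C3-C4-C1. That chain walks round the ring that holds C1 and N2. The motion is a piperidine ring moving out of its chair. I keep my eyes on this ring alone. The neural network potential OrbMol v2 yielded both energies and geometries.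

The forecaster began from the sulfonylated nitrogen N2, whose lone pair the sulfonyl group pulled into partial conjugation, leaving it flatter than an ordinary amine nitrogen, with shorter bonds to C3 and C6 and softer torsions around it. It therefore took the chair-to-twist barrier of an all-carbon ring and trimmed it a little. It then judged the starting chair strained, with the piperidine ring of N5 pressing on the axial hydrogens at C3 and C6, a cost already held in the reference energy and partly released as the substituent swung toward a pseudo-equatorial direction. That release lowered both the barrier and the end point, in its view. For the end point it subtracted this released strain and a little for the softer sulfonamide end from the usual height of an unstrained twist form. It allowed only a slight extra gain for a long-range contact across the ring between the N5 lone pair and the acidic acyl hydrogen or the sulfonyl oxygens in the folded shape, though it was mistaken about the oxygens, which, unlike that N-H, would repel the lone pair. It treated the dichlorotolyl ether and the benzoyl group as remote spectators.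

Now I open the result. I read the drawing again first. N5 on C1 is axial in the starting chair. The path starts from this chair, which need not be the lower one. I follow the ring along the path. A chair stands at the start and a boat-like form at the end. I check N2 next. The angle sum at N2 goes from about 350° in the chair to 360° in the transition structure and to about 360° in the boat-like form. Then I check the ring as a whole. The ring's puckering amplitude reads 0.62 Å at the saddle, against 0.59 Å in the chair and 0.71 Å in the boat-like form. How much does the climb cost? Gas-phase electronic energy is meant, measured from the starting form. The path crosses an 8.2 kcal/mol barrier. The path started from one starting conformer. On the barrier the forecaster offered 8.3 kcal/mol, which is 0.1 kcal/mol too high. The potential was trained to match ωB97M-V with def2-TZVPD. Last, the end point. The second minimum sits 5.4 kcal/mol above the first. From there I read a barrier of 2.8 kcal/mol for the way back. For the end minus the start the guess came to 3.2 kcal/mol, 2.2 kcal/mol too low. The opposite chair lies beyond this step and was not calculated.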